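`Fc1cc(F)cc([CH2:1][OH:7])c1.C[C:2](C(F)(F)F)=[O:4]`

Read as drawn, C1 is bonded to a ring bearing two fluorines, to the hydroxyl oxygen O7 with its hydrogen H7, and to H1. In the partner, the carbonyl carbon C2 carries a methyl group and a trifluoromethyl group and is double-bonded to O4. The reaction as drawn is `Fc1cc(F)cc([CH2:1][OH:7])c1.C[C:2](C(F)(F)F)=[O:4]>>Fc1cc(F)cc([CH:1]=[O:7])c1.C[C@@H:2](C(F)(F)F)[OH:4]`. The step drawn here, read from left to right, is an uncatalysed transfer of two hydrogens from an alcohol to a carbonyl group. H1-C1 breaks and H1-C2 forms, O7-H7 breaks and H7-O4 forms, C1-O7 rises to a double bond, and C2-O4 drops to a single bond.

The forecaster pictured H1 moving as a hydride and H7 moving as a proton. The forecaster reasoned that the trifluoromethyl group would make C2 an eager hydride acceptor. It thought the ring fluorines would bind the hydride on C1 more tightly than in an ordinary benzylic alcohol. The forecaster expected the aldehyde to gain only modest conjugation from that ring. The forecaster concluded that relief of the destabilised ketone would dominate the reaction energy and would make the step run downhill. It reasoned that breaking two bonds to hydrogen at once in a cyclic arrangement would be intrinsically costly between neutral partners. Charge separation should develop as hydride and proton moved. The activated ketone should ease that cost, and the electron-poor ring should add to it.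

The question now is how high the saddle point stands. For that question, unless something else is named, an energy here is an electronic energy at ωB97M-V/def2-TZVP on geometries from B3LYP-D3(BJ)/def2-SVP in the gas phase, and a barrier is counted from the separated molecules. The calculation gives a barrier of 25.7 kcal/mol in electronic energy above the separated molecules at ωB97M-V/def2-TZVP//B3LYP-D3(BJ)/def2-SVP in the gas phase. The blind forecast of 35.0 kcal/mol for the barrier in electronic energy above the separated molecules at ωB97M-V/def2-TZVP//B3LYP-D3(BJ)/def2-SVP in the gas phase came out 9.3 kcal/mol too high.

The separated molecules are one starting point of the count, and the path offers a second one. From there the step shows a barrier of 33.2 kcal/mol in electronic energy above the complex of the two partners at ωB97M-V/def2-TZVP//B3LYP-D3(BJ)/def2-SVP in the gas phase. Counted from the complex of the two partners the barrier in electronic energy at B3LYP-D3(BJ)/def2-SVP in the gas phase is 11.3 kcal/mol higher than counted from the separated molecules. Keep basis-set superposition in mind: with a double-zeta basis, partners that sit close use each other's basis functions, so the complex and the saddle point both come out a few kcal/mol too low relative to the separated molecules.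

The geometries can stay fixed while the method behind the energy changes. With the saddle point and the minima on both sides kept as optimised at B3LYP-D3(BJ)/def2-SVP, the barrier in electronic energy above the separated molecules in the gas phase comes to 15.4 kcal/mol at B3LYP-D3(BJ)/def2-SVP, 24.4 kcal/mol at B3LYP/6-31G(d), 22.7 kcal/mol at M06-2X/6-31G(d) and 25.7 kcal/mol at ωB97M-V/def2-TZVP. Going from B3LYP-D3(BJ)/def2-SVP to B3LYP/6-31G(d)//B3LYP-D3(BJ)/def2-SVP, in electronic energy in the gas phase, raises the barrier, counted from the separated molecules, by 9.1 kcal/mol. Likewise, going from B3LYP-D3(BJ)/def2-SVP to M06-2X/6-31G(d)//B3LYP-D3(BJ)/def2-SVP, in electronic energy in the gas phase, raises the barrier, counted from the separated molecules, by 7.4 kcal/mol.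

What remains is where the step leads. The step has a -7.5 kcal/mol reaction energy in electronic energy between the minima at the two ends of the path at ωB97M-V/def2-TZVP//B3LYP-D3(BJ)/def2-SVP in the gas phase. The path also shows a -9.9 kcal/mol reaction energy in electronic energy between the minima at the two ends of the path at B3LYP-D3(BJ)/def2-SVP in the gas phase. The reaction has a -6.8 kcal/mol reaction energy in electronic energy between the separate, relaxed molecules of the two sides at ωB97M-V/def2-TZVP//B3LYP-D3(BJ)/def2-SVP in the gas phase. The blind forecast of -7.0 kcal/mol for the reaction energy in electronic energy between the separate, relaxed molecules of the two sides at ωB97M-V/def2-TZVP//B3LYP-D3(BJ)/def2-SVP in the gas phase came out 0.2 kcal/mol too low, which counts as a hit.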